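Reacting atoms and what sits on them, as drawn: `[CH:9]#[N+:5][CH2-:1].COCC[C:3]#[CH:8]>>COCC[C:3]1=[CH:8][CH:9]=[N:5][CH2:1]1`. The step drawn here, read from left to right, is a 1,3-dipolar cycloaddition of a nitrile ylide to an alkyne. On the ylide, the reacting ends carry hydrogen alone: C9, at the end of a triple bond to N5, has one hydrogen, and C1, the methylene end, has two. N5 stands between them with the formal plus charge, and the formal minus charge sits on C1. In the alkyne, the terminal carbon C8 has one hydrogen, and the inner carbon C3 carries the side chain, two methylene groups ending in a methoxy group. Two bonds form. C9-C8 joins the two carbons with one hydrogen each, and C1-C3 joins the methylene end to the carbon with the side chain. C8-C3 is a triple bond in the alkyne and a double bond in the product. New in the product: a five-membered ring with no formal charges, and a double bond from C9 to N5. B3LYP-D3(BJ)/def2-SVP for energies, geometries and harmonic frequencies alike, ideal gases at 298.15 K and 1 atm each; in this class two molecules meet at the saddle point, and barriers count from the separated molecules. A Gibbs free energy of activation adds to the electronic barrier the changes in zero-point energy, thermal enthalpy and, times minus the temperature, entropy. This step's barrier: 8.5 kcal/mol in electronic energy, 20.6 kcal/mol in free energy; the correction is +12.1 kcal/mol. +11.4 kcal/mol is the entropy term by itself: where two molecules moved and turned freely, one unit does so at the saddle point, and the rest has become vibration. +12.6 kcal/mol is the median correction over 167 of the class's steps, and +11.6 kcal/mol to +13.7 kcal/mol holds four in five of them; the step told here lies inside that range. Adding 12.6 kcal/mol to the electronic barrier of each of these steps gave the one in free energy to within 1.1 kcal/mol in at least four cases in five: the margin to keep. Tried on this step: 8.5 kcal/mol and 12.6 kcal/mol add up to 21.1 kcal/mol; the calculation gives 20.6 kcal/mol: 0.5 kcal/mol off, inside the margin.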